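One group is swapped between the two reactions. `CCC[C:9]#[N+:6][C-:1](C)C` carries a propyl group on C9, and `C[C-:1](C)[N+:6]#[CH:9]` carries a hydrogen on that carbon. The rest of the chain is alike in both: C9 is triple-bonded to N6, which has the formal positive charge, and N6 is joined to C1, which has the formal negative charge and two methyl groups. Each meets the partner `C[N:4]=[CH2:3]`, in which C3 is double-bonded to N4 and N4 carries a methyl group.

Drawn in full, the propyl member is `CCC[C:9]#[N+:6][C-:1](C)C.C[N:4]=[CH2:3]>>CCC[C:9]1=[N:6][C:1](C)(C)[N:4](C)[CH2:3]1`, and the hydrogen member is `C[C-:1](C)[N+:6]#[CH:9].C[N:4]=[CH2:3]>>C[C:1]1(C)[N:6]=[CH:9][CH2:3][N:4]1C`. Two bonds form, C9-C3 and C1-N4, while C3-N4 drops to a single bond and C9-N6 drops to a double bond. Each product contains a five-membered ring. The swapped group stands directly on C9, an atom that gains a bond.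

For someone planning this ring closure, what does the swap do to the barrier, and in which direction? Energies come next: unless something else is named, an energy here is an electronic energy at ωB97M-V/def2-TZVP on geometries from B3LYP-D3(BJ)/def2-SVP in the gas phase and a barrier is counted from the separated molecules. In the calculation, from the hydrogen member to the propyl member the barrier in electronic energy above the separated molecules at ωB97M-V/def2-TZVP//B3LYP-D3(BJ)/def2-SVP in the gas phase goes down by 1.1 kcal/mol, from 2.7 kcal/mol to 1.6 kcal/mol.

Now the transition states. The swap sits on C9. The bond to ask about is C9-C3, and then C1-N4. The bond orders are of Wiberg's kind, in the IAO basis, at B3LYP-D3(BJ)/def2-SVP. How far has C9-C3 come in each member, how far has C1-N4 come, and how evenly do the two new bonds grow? Where does each structure sit along its path? Here the transition state is early in both members. For the two new bonds, the two members are about the same in the mean share of their change in bond order that the two forming bonds have made, the share of its change in bond order that C9-C3 has made, the share of its change in bond order that C1-N4 has made and the synchronicity, all at the transition state.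

Then the end of the step, with both rings closed. For the two products, the reaction energy in electronic energy between the separate, relaxed molecules of the two sides at ωB97M-V/def2-TZVP//B3LYP-D3(BJ)/def2-SVP in the gas phase for the propyl member, -70.9 kcal/mol, is lower than that for the hydrogen member, -68.4 kcal/mol.

A last computed pair of barriers stands beside the first: the barrier in electronic energy above the separated molecules at B3LYP-D3(BJ)/def2-SVP in the gas phase for the hydrogen member, 0.1 kcal/mol, is higher than that for the propyl member, -1.4 kcal/mol.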